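How far have the new bonds come when this pair of molecules stands at the saddle point?

I start from the drawing: `C[C:5]#[N+:8][CH2-:6].COC[N:9]=[CH2:3]>>COC[N:9]1[CH2:6][N:8]=[C:5](C)[CH2:3]1`. The step drawn here, read from left to right, is a 1,3-dipolar cycloaddition of a nitrile ylide to an imine. Partner A is `[CH2-:6][N+:8]#[C:5]C`, which bears C5, C6 and N8, and partner B is `[CH2:3]=[N:9]COC`, which bears C3 and N9.

I read the atoms one by one. C5 carries a methyl group and is triple-bonded to N8. N8 holds the formal plus charge. C6 is a methylene end with the formal minus charge. In partner B, C3 is a methylene end, double-bonded to N9, and N9 carries the methoxymethyl group. Two bonds must form: C5-C3 and C6-N9. No drawn bond breaks. C3-N9 drops to a single bond, and C5-N8 drops to a double bond. The product is a five-membered ring.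

That leaves me with open questions. Which partner gives electrons? How long are the new bonds at the saddle point? How far has each one come? How high is the climb, and where does the step end?

I take the electrons now. I compare the frontier orbitals of both pairings. The gap from the HOMO of partner A to the LUMO of partner B at B3LYP-D3(BJ)/def2-SVP, 4.7 eV, is smaller than the gap from the HOMO of partner B to the LUMO of partner A at B3LYP-D3(BJ)/def2-SVP, 6.8 eV. Which way does charge actually move? By bond order is meant the Wiberg bond order in the IAO basis, by charge the IAO charge, at B3LYP-D3(BJ)/def2-SVP. Partner A has given up 0.19 e of charge at the transition state, and partner B has taken up 0.19 e of charge at the transition state. At N9 I compare -0.26 e on N9 at the reactant end of the path with -0.36 e on N9 at the transition state. At C6 I set -0.29 e on C6 at the reactant end of the path beside -0.20 e on C6 at the transition state.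

Now I turn to the geometry. The optimised saddle point has a single imaginary frequency of 250i cm-1. Its two new bonds stand with C5-C3 at 2.27 Å and C6-N9 at 2.53 Å at the transition state. I need the end of the path for scale. There I find a C5-C3 distance of 1.52 Å at the product end of the path and a C6-N9 distance of 1.47 Å.

Distances alone leave my question open, so I go to bond orders. The bond order of C6-N9 at the transition state, 0.18, is smaller than that of C5-C3, 0.29. C5-C3 has covered 30% of the way to its product bond order at the transition state, and C6-N9 has covered 18% of the way to its product bond order. The two forming bonds have made 24% of their change in bond order on average. The neighbouring bonds show a bond order of 1.68 for C3-N9 and a bond order of 1.52 for C6-N8. The calculation adds a synchronicity of 0.76 at the transition state. That settles the position on the path. This is an early transition state.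

Only the energies remain. How high is the climb? What follows is free energy (low modes after Grimme, 1 M) at ωB97M-V/def2-TZVP on geometries from B3LYP-D3(BJ)/def2-SVP in the gas phase wherever nothing else is named, with each barrier counted from the separated molecules. The saddle point stands at a 15.8 kcal/mol barrier in free energy (low modes after Grimme, 1 M) above the separated molecules at ωB97M-V/def2-TZVP//B3LYP-D3(BJ)/def2-SVP in the gas phase. Where does the step end? It comes out with a reaction energy in free energy (low modes after Grimme, 1 M) between the separate, relaxed molecules of the two sides at ωB97M-V/def2-TZVP//B3LYP-D3(BJ)/def2-SVP in the gas phase that comes to -55.0 kcal/mol.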